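Student: In `O/[CH:6]=[CH:7]\[CH:1]=[CH2:9]>>O[C@@H:6]1[CH2:9][CH:1]=[CH:7]1`, which of the bonds C6-C9, C6-C7, C7-C1 and C1-C9 are made and which are broken?

Tutor: This step is classed by the bonds that change in it: a carbon-carbon bond forms, a carbon-carbon single bond becomes a double bond and two carbon-carbon double bonds become single bonds; the other members are steps that start from one molecule, taken from a public data set and computed anew, that share this pattern. The sorting looks at the changing bonds and at which of them share an atom, at nothing beyond in the molecule; the members hold up to 10 non-hydrogen atoms. Let us take the drawing along its chain. The reactant `[CH2:9]=[CH:1]/[CH:7]=[CH:6]\O` is an open chain of four carbons, C6, C7, C1 and C9, with double bonds at C6-C7 and C1-C9 and a single bond at C7-C1 between them. C6 carries a hydroxyl group and one hydrogen, C7 and C1 carry one hydrogen each, and C9 is a methylene end. Across C6-C7 the hydroxyl group and C1 are drawn cis. The two ends of the chain, C6 and C9, are the atoms that meet: C6-C9 is the one bond that forms, and none of the four is broken outright. C6-C7 drops to a single bond, C1-C9 drops to a single bond, and C7-C1 rises to a double bond. The product `O[C@H:6]1[CH:7]=[CH:1][CH2:9]1` is a four-membered carbon ring closed by that new bond; C6 now bears the hydroxyl group, one hydrogen and a drawn configuration, and C9 is a ring methylene. In this class one molecule passes through the saddle point; level, geometries and harmonic frequencies: B3LYP-D3(BJ)/def2-SVP, gas phase; both barriers count from the minimum at the reactant end of the path. The energy that vibrations keep at absolute zero, the zero-point energy, differs between starting point and saddle point: that difference is added to the electronic barrier. For this step the calculation gives 55.1 kcal/mol in electronic energy and 53.5 kcal/mol with zero-point energy: its correction is -1.6 kcal/mol. 344 steps counted for the class: a median correction of -1.3 kcal/mol, four in five between -1.8 kcal/mol and -0.8 kcal/mol; this step's correction lies inside that range. Taking 1.3 kcal/mol off the electronic barrier of each of these steps gave the one with zero-point energy to within 0.5 kcal/mol in at least four cases in five: the margin to keep. 55.1 kcal/mol less 1.3 kcal/mol leaves 53.8 kcal/mol; computed: 53.5 kcal/mol; the gap, 0.3 kcal/mol, lies inside the margin.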